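`[CH:2]#[CH:6].c1coc([S:7][OH:8])c1>>c1coc([S@@:7]([CH:6]=[CH2:2])=[O:8])c1`

`[CH:2]#[CH:6].c1cncc([S:7][OH:8])c1>>c1cncc([S@:7]([CH:6]=[CH2:2])=[O:8])c1`

The two reactions shown share their class: either one, taken from left to right as drawn, is a syn addition of a sulfenic acid to an alkyne over five centres, giving the vinyl sulfoxide.

The single change between the two reactions is the ring on S7: a 2-furyl group in the 2-furyl member, a 3-pyridyl group in the 3-pyridyl member. On the left-hand side of each stand two molecules: the alkyne, with C2 and C6 joined by a triple bond, and the sulfenic acid, in which S7 is bonded to O8 and O8 to H8. On the right-hand side stands one molecule, the vinyl sulfoxide. In both members that molecule has two bonds that the left-hand side lacks: C2-H8 and C6-S7. The O8-H8 bond is gone. C2-C6, triple as drawn on the left-hand side, is drawn double on the right-hand side, and S7-O8, drawn single on the left-hand side, is also drawn double on the right-hand side. The changed group sits on an atom whose bonds change: on both sides a ring carbon is bonded directly to S7. In the 2-furyl member that carbon is next to the oxygen of a five-membered ring. In the 3-pyridyl member one ring carbon separates it from the nitrogen of a six-membered ring.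

Lower means further towards the negative; at 1.0 kcal/mol or less apart, two reaction energies are too close to call; right-hand side less left-hand side, taken between the separate, relaxed molecules of the two sides: that is either member's reaction energy; the four reaction energies are electronic energies, computed at B3LYP-D3(BJ)/def2-SVP; the same structures, those optimised in the gas phase, are used in both media.

Taken in the gas phase, the reaction energy is -21.5 kcal/mol in the 2-furyl member's case and -25.9 kcal/mol in the 3-pyridyl member's; the difference comes to 4.4 kcal/mol, and the lower value belongs to the 3-pyridyl member.

The reaction energies in a conductor-like polarizable continuum model of toluene are -20.1 kcal/mol (the 2-furyl member) and -24.7 kcal/mol (the 3-pyridyl member); the difference comes to 4.6 kcal/mol, and the lower value belongs to the 3-pyridyl member.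

The difference, the 3-pyridyl member's reaction energy less the 2-furyl member's, is what a formal exchange would cost or give: the 3-pyridyl member's reaction forwards together with the 2-furyl member's backwards.

Putting the conductor-like model of toluene in place of the gas phase shifts the 2-furyl member's reaction energy by +1.4 kcal/mol and the 3-pyridyl member's by +1.2 kcal/mol; with its sign, the difference is -4.4 kcal/mol before and -4.6 kcal/mol after the change, 0.2 kcal/mol apart.

In this class, where 279 pairs of 200 reactions are counted, the median shift of a reaction energy is 0.6 kcal/mol in size, the median change of a difference 0.3 kcal/mol; eight in ten differences change by 0.5 kcal/mol or less; a lower member is named in the gas phase in 191 pairs; in the conductor-like model of toluene that member stays lower in 181, gives way in none, and the call is too close in 10; this pair is one of the pairs counted for the class.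

Given a further pair from this class, take the difference as it stands in the gas phase and use that value in the conductor-like model of toluene: eight pairs out of ten stay within 0.5 kcal/mol; in 181 of the 191 ranked pairs the lower member stays the same; for a single reaction energy the median shift is 0.6 kcal/mol: at least twice a difference's 0.3 kcal/mol; the accuracy of the continuum model is not what these counts test.

The rule, applied to this pair, misses by 0.2 kcal/mol, within the 0.5 kcal/mol allowed; and the 3-pyridyl member keeps the lower reaction energy from the gas phase to the conductor-like model of toluene.

How often such an estimate holds was counted on some computed cases of the class; for further cases it may hold less often.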